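`[Pd+:4]<-1(<-[P:8](C)(C)C)(<-[CH2:2]=[CH:6]1C(=O)[O:7]C)(<-[P:1](C)(C)C)[c:5]1[nH:3]c(c(Br)c1-c1cc2OCCOc2cc1)C(=O)OCC`

We begin with what stays put on both sides: the pyrrole ring with its bromine, its ethyl ester and its dihydrobenzodioxine group, the hydrogen H3 on the pyrrole nitrogen, and the methyl ester on C6, whose methoxy oxygen is O7. Now we put the whole step on the board: `[Pd+:4]<-1(<-[P:8](C)(C)C)(<-[CH2:2]=[CH:6]1C(=O)[O:7]C)(<-[P:1](C)(C)C)[c:5]1[nH:3]c(c(Br)c1-c1cc2OCCOc2cc1)C(=O)OCC>>[Pd+:4]1(<-[c:5]2(c(c(Br)c(C(OCC)=O)[nH:3]2)-c2ccc3OCCOc3c2)[CH2:2][C@H:6]1C([O:7]C)=O)(<-[P:1](C)(C)C)<-[P:8](C)(C)C`. The step is the shift of an aryl carbon from cationic palladium to a bound alkene. Arrows in the drawing mark ligand atoms that lend electrons to the metal, and neighbouring carbons with arrows are held side-on as one unit. The neural network potential OrbMol v2 yielded the energies and structures. At the start, C5 is the pyrrole carbon bonded to Pd4 and to the nitrogen, C2 is the terminal methylene of the alkene, and C6 carries the ester. Reading round the pyrrole from C5, we meet the carbon with the dihydrobenzodioxine group, then the one with bromine, then the one with the ethyl ester, then the nitrogen.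

What sits on Pd4? The ligands of Pd4 at the start include two trimethylphosphine ligands. Beside them, C5 and the alkene C2-C6 complete the set. Which atoms move? As drawn, C5-C2 forms, Pd4-C2 breaks, C2-C6 drops from a double to a single bond and Pd4-C5 loosens. At the end, C6 is bonded to Pd4, and the drawing closes a ring through Pd4, C5, C2 and C6. This is a single step of the cycle, from a complex treated as already formed. What charge does the complex carry? The complex is a cation with one charge, taken without a counterion. Which atoms stand across Pd4 from each other? At the start C5 stands across Pd4 from P8, at the end C6 from P1; rearranged forms were not computed. Must the alkene turn before C5 moves? The alkene starts near the plane of the other ligands, so no turn from an upright form is in the barrier. Does C5 leave Pd4 at the end? At the end C5 still fills a site on Pd4, and the drawing gives this looser hold as an arrow.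

Now we walk the path, starting with the carbons. C5-C2 comes to 2.08 Å in the transition structure, against 2.60 Å in the reactant form and 1.51 Å in the product form. In the reactant form C6-C2 is 1.36 Å, at the saddle point 1.40 Å, in the product form 1.52 Å. On the metal side, we take each contact in turn. Pd4-C5 goes from 2.03 Å in the reactant form to 2.09 Å at the saddle point. In the reactant form Pd4-C2 is 2.43 Å, at the saddle point 2.43 Å, in the product form 2.73 Å. At the transition state Pd4-C6 is 2.18 Å, in the product form 2.08 Å. The phosphines move too. Pd4-P8 comes to 2.34 Å in the transition state, against 2.40 Å in the reactant form and 2.25 Å in the product form, and Pd4-P1 goes from 2.30 Å through 2.32 Å in the transition state to 2.39 Å. OrbMol v2 approximates ωB97M-V/def2-TZVPD; a small network trained at that level on like steps corrected its electronic energies. How far does H3 sit from O7? The contact H3···O7 runs from 2.8 Å in the reactant form to 2.6 Å at the saddle and to 2.2 Å in the product form.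

Values are gas-phase electronic energy, counted from the starting form, except where stated. The step needs a climb of 3.8 kcal/mol in electronic energy to the saddle point, along with a free energy barrier of 2.8 kcal/mol at 298 K and one atmosphere (low modes treated after Grimme). The path was followed from one initial conformer. The end lies 25.7 kcal/mol below the start in electronic energy. We also read an activation barrier of 29.5 kcal/mol in electronic energy for the way back. In free energy at 298 K, end minus start is -24.8 kcal/mol. The thermal terms come from the potential without the correction.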